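The reaction as drawn, for the methoxymethyl member: `COC(=O)[CH:7]=[N+:5]=[N-:9].COC[C:4]#[C:1]C>>COC[C:4]1=[C:1](C)[N:9]=[N:5][C@@H:7]1C(=O)OC`. The diazo ester `COC(=O)[CH:7]=[N+:5]=[N-:9]` carries its ester group on C7, and N5 and N9 run on from C7 as the diazo chain. The alkyne `C[C:1]#[C:4]COC` has a methyl group on C1 and a methoxymethyl group on C4. In the other member the diazo ester meets `C[C:1]#[C:4]CC`, again with a methyl group on C1, now with an ethyl group on C4. C7-C4 forms and N9-C1 forms in the same step, and the new ring holds C7, N5, N9, C1 and C4. The one change stands on C4, an atom that gains a bond. Both groups reach C4 through a methylene; behind it sits a methoxy oxygen in one member and a methyl carbon in the other.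

The forecaster reasoned that the ether oxygen would pull electron density through the methylene and leave C4 slightly more electrophilic. It expected that to help the attack of the nucleophilic carbon C7 on C4. It thought the oxygen could also accept a weak polar contact from the dipole or its ester group in the gas phase. The forecaster judged that the two groups would differ too little in size to separate the members. It thought these effects would outweigh any loss from a less electron-rich alkyne. The forecaster expected the methoxymethyl member to have the lower barrier, and it guessed the width of the gap as well.

The setting, unless another is named: electronic energy, ωB97M-V/def2-TZVP//B3LYP-D3(BJ)/def2-SVP, the gas phase, with a barrier measured from the separated molecules. On the direction of the effect: the blind forecast that the methoxymethyl member would have the lower barrier holds: the barrier in electronic energy above the separated molecules at ωB97M-V/def2-TZVP//B3LYP-D3(BJ)/def2-SVP in the gas phase for the methoxymethyl member, 19.8 kcal/mol, is lower than that for the ethyl member, 21.3 kcal/mol. The blind forecast of 1.2 kcal/mol for the gap by which the methoxymethyl member would lie below the other, both barriers taken in electronic energy above the separated molecules at ωB97M-V/def2-TZVP//B3LYP-D3(BJ)/def2-SVP in the gas phase, came out 0.3 kcal/mol too small, which counts as a hit. For the one change of group, the barrier in electronic energy above the separated molecules at ωB97M-V/def2-TZVP//B3LYP-D3(BJ)/def2-SVP in the gas phase of the methoxymethyl member lies 1.5 kcal/mol below that of the ethyl member.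

Now the two transition states, starting at the atom that carries the group. Bond orders are Wiberg bond orders in the IAO basis and charges are IAO charges, at B3LYP-D3(BJ)/def2-SVP. The charge on C4 at the transition state of the ethyl member, -0.07 e, is more positive than that at the transition state of the methoxymethyl member, -0.10 e. Then the forming bonds: C7-C4 and N9-C1 are about equally far along at the transition state of the methoxymethyl member. Across the rest of the reacting atoms, the two members are about the same in the mean share of their change in bond order that the two forming bonds have made, the charge on C7, the charge on N9, the charge on C1 and the synchronicity, all at the transition state. Along the path, the transition state is early in both members.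

The step ends at the five-membered ring, `COCC1=C(C)N=N[C@@H]1C(=O)OC` in one member and `CCC1=C(C)N=N[C@H]1C(=O)OC` in the other. At that end, the reaction energy in electronic energy between the separate, relaxed molecules of the two sides at ωB97M-V/def2-TZVP//B3LYP-D3(BJ)/def2-SVP in the gas phase for the ethyl member, -48.3 kcal/mol, is higher than that for the methoxymethyl member, -50.2 kcal/mol. One last look at the two barriers: the barrier in electronic energy above the separated molecules at B3LYP-D3(BJ)/def2-SVP in the gas phase for the methoxymethyl member, 15.5 kcal/mol, is lower than that for the ethyl member, 16.9 kcal/mol.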